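`C[NH:9][NH:7][CH2:8][C:4](C)(C)C`

Begin with the ring of five reacting atoms at the saddle point: C4, C8, N7 and N9, as you find them labelled in the reaction `C[NH:9][NH:7][CH2:8][C:4](C)(C)C>>C/[N:9]=[NH+:7]\[CH2-:8].C[CH:4](C)C`, and H9, the hydrogen that starts on N9. In this step, as in every member of its class, a carbon-hydrogen bond forms, a carbon-carbon bond breaks, a hydrogen-nitrogen bond breaks and a nitrogen-nitrogen single bond becomes a double bond; the members are steps that start from one molecule, all from a public data set and recomputed here. Membership goes by the changing bonds and by which of them share an atom, not by what else the molecule bears; the largest member has 10 non-hydrogen atoms.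

What do you start from? One open-chain molecule, `C[NH:9][NH:7][CH2:8][C:4](C)(C)C`, a hydrazine with a substituent on each nitrogen. N9 bears a methyl group and H9. N7 bears one hydrogen and the methylene carbon C8. C8 bears two hydrogens and is bonded to C4, a carbon with three methyl groups on it and no hydrogen. Which bond parts the molecule? C4-C8 breaks, and one molecule becomes two. Which atom takes H9? N9-H9 breaks and C4-H9 forms. N7-N9 rises to a double bond. What is new in the products? You have two of them. One is `[CH2-:8]/[NH+:7]=[N:9]\C`: N9 bears its methyl group and the double bond to N7, N7 bears a formal positive charge, and C8, a methylene end, bears a formal negative charge. The other is `C[CH:4](C)C`, isobutane, in which C4 bears three methyl groups and the former H9.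

Both barriers count from the minimum at the reactant end of the path, at B3LYP-D3(BJ)/def2-SVP in the gas phase, with geometries and harmonic frequencies of that level; in this class one molecule passes through the saddle point. Vibrations keep half a quantum each even at absolute zero: the zero-point energy; its change on the way to the saddle point goes into the barrier. This step's barrier goes from 73.7 kcal/mol in electronic energy to 68.3 kcal/mol with zero-point energy: by -5.4 kcal/mol. Counted over 51 of the class's steps, the correction has a median of -5.3 kcal/mol; the middle four fifths reach from -6.0 kcal/mol to -4.7 kcal/mol; the step told here lies inside that range. To estimate a further step of this class, take 5.3 kcal/mol off its electronic barrier and expect to be within 0.7 kcal/mol, as for at least four in five counted steps. On this step the rule predicts 68.4 kcal/mol, the calculation finds 68.3 kcal/mol, 0.1 kcal/mol away, inside the margin. B3LYP-D3(BJ)/def2-SVP puts this step's electronic barrier too low: on the same geometries ωB97M-V/def2-TZVP gives 82.4 kcal/mol.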